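Bonds to make and break in `CCC/[CH:6]=[CH:5]/[CH2:3][B:1](C)C>>CCC[C@@H:6]([CH:5]=[CH2:3])[B:1](C)C`: B1-C6 forms and B1-C3 breaks. The step drawn here, read from left to right, is a 1,3-borotropic shift of an allylboron compound.

The reactant is a six-carbon chain with boron at one end. Reading along it from the boron: B1 carries two methyl groups and the methylene carbon C3, and C3 is bonded to C5. C5 and C6 share the double bond, drawn trans, with C3 on one side and the propyl chain on the other. C5 and C6 each carry one hydrogen, and C3 carries two. B1 has three carbon neighbours and no formal charge. Apart from the boron, the molecule is all carbon and hydrogen, and it has no stereocentre as drawn.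

The carbon skeleton changes as well: C3-C5 rises to a double bond and C5-C6 drops to a single bond. No carbon-carbon link is made or cut, and C3, C5 and C6 stay joined in that sequence. The two methyl groups on B1 and the propyl chain on C6 take part in no bond change. Reactant and product are isomers.

New in the product is the bond from boron to C6. C6 now bears B1, the propyl chain, C5 and one hydrogen, which makes it a stereocentre, drawn as one configuration. C3 is now a terminal methylene end, double-bonded to C5.

Barriers from the reactant at its lowest located minimum, in electronic energy, in the gas phase, on geometries optimised at B3LYP-D3(BJ)/def2-SVP. -1.7 kcal/mol: by so much this step's barrier moves from B3LYP/def2-SVP, 16.7 kcal/mol, to B3LYP-D3(BJ)/def2-SVP, 15.0 kcal/mol. The class's own record, 131 steps computed alike: a median move of -2.2 kcal/mol, eight of ten from -3.0 kcal/mol to -1.4 kcal/mol: this step lies inside that span. Add the class's median to a barrier at B3LYP/def2-SVP: in eight of ten or more of these steps the sum lay within 0.8 kcal/mol of the barrier at B3LYP-D3(BJ)/def2-SVP; on a next step of the class allow for as much. On this step itself 16.7 kcal/mol with the median added gives 14.5 kcal/mol, 0.5 kcal/mol from the 15.0 kcal/mol at B3LYP-D3(BJ)/def2-SVP: within that allowance; without the median added the miss is 1.7 kcal/mol; this step is itself among the 131 steps counted.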